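`[CH:8]#[N+:7][CH2-:2].COC(=O)CC[C:1]#[CH:9]>>COC(=O)CC[C:1]1=[CH:9][CH2:2][N:7]=[CH:8]1`

`[CH:8]#[N+:7][CH2-:2].COC(=O)OC[C:1]#[CH:9]>>COC(=O)OC[C:1]1=[CH:9][CH2:2][N:7]=[CH:8]1`

Read from left to right, both reactions drawn here are of one class: each is a 1,3-dipolar cycloaddition of a nitrile ylide to an alkyne.

Same in both: the nitrile ylide, a three-atom chain of C8, N7 and C2. It has a triple bond at the C8 end, the formal positive charge on N7 and the formal negative charge on C2, which is a methylene carbon. C8 carries one hydrogen. The partner in each case is a terminal alkyne: C9 carries the hydrogen and C1 carries the side chain. Two bonds form, C8-C1 and C2-C9, and no bond breaks. C1-C9 is a triple bond in the alkyne and a double bond in the product, and N7-C8 likewise goes from a triple to a double bond.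

Now the one change. In both members, C1 carries a methylene carbon. On that methylene, the (methoxycarbonyl)methyl member has the (methoxycarbonyl)methyl group, a second methylene bearing a methyl ester. The methoxycarbonyloxy member has the methoxycarbonyloxy group there instead, joined through oxygen. Either way the changed group stands one atom further off than a neighbour of C1, and it takes no part in the bonds that form.

Each product is a neutral ring of five atoms, four carbons and one nitrogen, with two double bonds and one ring methylene. The side chain stays on the ring unchanged.

Two barriers that lie 1.0 kcal/mol or less apart count as too close to call; both members' barriers are counted from the separated molecules; the barriers are told in electronic energy, all of them at B3LYP-D3(BJ)/def2-SVP; one set of geometries, from the gas phase, serves both media.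

In the gas phase the calculation gives 6.3 kcal/mol for the (methoxycarbonyl)methyl member and 3.6 kcal/mol for the methoxycarbonyloxy member; the methoxycarbonyloxy member's is the lower by 2.7 kcal/mol.

In a conductor-like polarizable continuum model of acetonitrile the barrier is 8.9 kcal/mol for the (methoxycarbonyl)methyl member and 5.2 kcal/mol for the methoxycarbonyloxy member: the two lie 3.7 kcal/mol apart, and the methoxycarbonyloxy member has the lower barrier.

Going from the gas phase to the conductor-like model of acetonitrile, the barrier of the (methoxycarbonyl)methyl member moves by +2.6 kcal/mol, that of the methoxycarbonyloxy member by +1.6 kcal/mol; with its sign, as the methoxycarbonyloxy member's barrier less the (methoxycarbonyl)methyl member's, the gap reads -2.7 kcal/mol and then -3.7 kcal/mol: a move of 1.0 kcal/mol.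

Among 136 counted pairs that 153 reactions of the class form, the same change of medium moves a barrier by 1.8 kcal/mol in the median and a pair's gap by 0.5 kcal/mol, sizes without sign; eight of ten gaps move by 0.9 kcal/mol or less; among the 99 pairs with a called gap in the gas phase the order is the same in the conductor-like model of acetonitrile for 89, the other way round for none and too close to call for 10; this pair is one of those counted.

If a further pair of this class is in question, the gap in the gas phase carries over to the conductor-like model of acetonitrile as it is, within 0.9 kcal/mol in eight cases of ten; a barrier by itself moves by 1.8 kcal/mol in the median, at least twice as far as a gap (0.5 kcal/mol); none of these numbers says how accurate the continuum model is.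

This pair's own move of the gap, 1.0 kcal/mol, lies beyond the 0.9 kcal/mol of eight in ten; the pair's order holds: the methoxycarbonyloxy member has the lower barrier in the gas phase and in the conductor-like model of acetonitrile.

How often such an estimate holds was counted on some computed cases of the class; for further cases it may hold less often.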